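A student asks: when the group at the end of the side chain changes, which other quantity changes along with the barrier of this ring closure?

Let us begin with the atoms themselves, drawn here for the 2-chlorophenyl member: `O=[C:7]=[C:3](Cl)Cl.Clc1ccccc1C[C:9]#[CH:4]>>O=[C:7]1[C:3](Cl)(Cl)[C:9](Cc2ccccc2Cl)=[CH:4]1`. One partner is the same in all five members, `O=[C:7]=[C:3](Cl)Cl`. Its C3 bears two chlorine atoms and is double-bonded to C7, and C7 is double-bonded to the oxygen. The other partner, `[CH:4]#[C:9]Cc1ccccc1Cl`, ends in a carbon-carbon triple bond. At that end C4 bears a hydrogen atom and C9 bears a methylene group, and the varied group hangs on this methylene group. The bonds that form are C3-C9 and C7-C4, the same two in every member. The drawn product, `O=[C:7]1[CH:4]=[C:9](Cc2ccccc2Cl)[C:3]1(Cl)Cl`, holds a four-membered ring of carbon atoms. C3-C7 drops to a single bond. In the product C4 and C9 stay joined by a double bond, C3 keeps both chlorine atoms, C7 keeps the oxygen, and C9 keeps the side chain.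

Now to what differs. In every member the methylene group stands between the varied group and C9, so the variation touches no reacting atom directly. Three members carry a benzene ring on that methylene group. In the 2-chlorophenyl member the chlorine sits on the ring carbon next to the one that bears the methylene group. The 2-fluorophenyl member, `C#CCc1ccccc1F`, has fluorine at that same place. The 3-chlorophenyl member, `C#CCc1cccc(Cl)c1`, has its chlorine with one ring carbon between it and the carbon that bears the methylene group. The other two members carry oxygen in the varied group and no benzene ring. The 1,3-dioxolan-2-yl member, `C#CCC1OCCO1`, has a five-membered ring whose attached carbon stands between two oxygen atoms. The methoxymethyl member, `C#CCCOC`, has an open chain: a second methylene group, then an oxygen, then a methyl group.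

That gives two groups as drawn, and several open questions. How high is the barrier in each member? Do the members with a benzene ring stand apart from those with oxygen in the group? And what changes from member to member along with that barrier?

To answer in numbers we need a convention: energies are given in electronic energy at ωB97M-V/def2-TZVP//B3LYP-D3(BJ)/def2-SVP in the gas phase and a barrier is counted from the complex of the two partners, unless something else is named. Across the series the calculation places the barriers, in rising order of the barrier in electronic energy above the complex of the two partners at ωB97M-V/def2-TZVP//B3LYP-D3(BJ)/def2-SVP in the gas phase: the 1,3-dioxolan-2-yl member, 16.5 kcal/mol, and the methoxymethyl member, 16.8 kcal/mol, about the same; the 2-chlorophenyl member, 19.1 kcal/mol, and the 2-fluorophenyl member, 19.1 kcal/mol, about the same; the 3-chlorophenyl member, 20.4 kcal/mol. The five values span a range of 3.9 kcal/mol between the lowest and the highest value of the barrier in electronic energy above the complex of the two partners at ωB97M-V/def2-TZVP//B3LYP-D3(BJ)/def2-SVP in the gas phase in the series.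

Does the reaction energy go along with the barrier? In rising order of the reaction energy in electronic energy between the minima at the two ends of the path at ωB97M-V/def2-TZVP//B3LYP-D3(BJ)/def2-SVP in the gas phase: the methoxymethyl member, -54.6 kcal/mol; the 2-chlorophenyl member, -52.3 kcal/mol, and the 2-fluorophenyl member, -52.2 kcal/mol, and the 1,3-dioxolan-2-yl member, -51.7 kcal/mol, and the 3-chlorophenyl member, -51.6 kcal/mol, about the same.

Let us turn to the transition state itself, and to one more convention: by bond order is meant the Wiberg bond order in the IAO basis, by charge the IAO charge, at B3LYP-D3(BJ)/def2-SVP. Where on the path does that structure stand? The transition state is early in all five members.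

How far have the two new bonds come at that point? The two forming bonds have made 29% of their change in bond order on average at the transition state of the 2-chlorophenyl member, and the two forming bonds have made 29% of their change in bond order on average at the transition state of the 2-fluorophenyl member. For the remaining three, the two forming bonds have made 26% of their change in bond order on average at the transition state of the 3-chlorophenyl member, the two forming bonds have made 25% of their change in bond order on average at the transition state of the 1,3-dioxolan-2-yl member, and the two forming bonds have made 23% of their change in bond order on average at the transition state of the methoxymethyl member.

Which of the two new bonds has come further? Among the two chlorine-bearing rings, at the transition state of the 2-chlorophenyl member, C3-C9 is less advanced than C7-C4, and at the transition state of the 3-chlorophenyl member, C3-C9 is less advanced than C7-C4. In the remaining three members, C7-C4 is further along than C3-C9 at the transition state of the 2-fluorophenyl member, C7-C4 is further along than C3-C9 at the transition state of the 1,3-dioxolan-2-yl member, and C7-C4 is further along than C3-C9 at the transition state of the methoxymethyl member.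

How evenly do the two bonds change? The members with a benzene ring show a synchronicity of 0.32 at the transition state of the 2-chlorophenyl member, a synchronicity of 0.32 at the transition state of the 2-fluorophenyl member and a synchronicity of 0.31 at the transition state of the 3-chlorophenyl member. The members with oxygen in the varied group show a synchronicity of 0.29 at the transition state of the 1,3-dioxolan-2-yl member and a synchronicity of 0.26 at the transition state of the methoxymethyl member.

One quantity remains, a plain distance between two atoms that are still apart in the complex. How long is C3-C9 in the optimised transition state of each member? In rising order of the length of C3-C9 at the transition state: the 2-chlorophenyl member, 2.83 Å, and the 2-fluorophenyl member, 2.84 Å, and the 3-chlorophenyl member, 2.84 Å, about the same; the methoxymethyl member, 2.94 Å, and the 1,3-dioxolan-2-yl member, 2.95 Å, about the same.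

Does that distance go along with the barrier?

Among the five members, in every pair that differs in both, the lower barrier in electronic energy above the complex of the two partners at ωB97M-V/def2-TZVP//B3LYP-D3(BJ)/def2-SVP in the gas phase goes with the longer C3-C9 distance at the transition state; in two further pairs the barrier differs though that distance does not.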